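I start with the drawing: `O=C1CC[N+:6](=[CH2:8])[N-:3]1.CCC[C:2]#[C:4]C>>CCC[C:2]1=[C:4](C)[N:3]2C(=O)CC[N:6]2[CH2:8]1`. In the ring of the left-hand molecule, N3 carries the formal negative charge and sits next to the carbonyl group. N6 carries the formal positive charge and holds the methylene carbon C8 by a double bond. In the alkyne, C2 bears a propyl group and C4 bears a methyl group. Nothing else sits on those two carbons.

Now the bonds. Two bonds must form: C8-C2 and N3-C4. C8-N6 drops to a single bond, and C2-C4 drops to a double bond. C2 and C4 end up in a ring with N3, N6 and C8. I am sure of that much from the drawing alone.

As drawn, from left to right, this step is a 1,3-dipolar cycloaddition of an azomethine imine to an alkyne.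

Partner A is `[CH2:8]=[N+:6]1CCC(=O)[N-:3]1`, which bears N3, N6 and C8, and partner B is `C[C:4]#[C:2]CCC`, which bears C2 and C4.

The forecaster reasoned that the carbonyl group would pull density from N3. It thought that N3 would be less available and would lag behind. The forecaster expected the empty orbital of partner A to be concentrated on C8. It expected C8 to engage its partner early and strongly. It judged the internal alkyne a sluggish partner. It reasoned that the carbonyl group would also stabilise partner A. The forecaster expected a distinctly asynchronous saddle point. It expected C8-C2 to be clearly the more advanced bond. It guessed a value for each forming distance and for the barrier.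

I go to the saddle point next. In the calculation, the saddle point has C8-C2 at 2.13 Å and N3-C4 at 2.39 Å at the transition state. On the carbon-carbon contact, the forecast of 2.20 Å for C8-C2 was 0.07 Å too long, which counts as a hit. The forecast of 2.45 Å for N3-C4 was 0.06 Å too long, which counts as a hit.

Distances alone leave me short, so I turn to the bonding itself. Bond orders are Wiberg bond orders in the IAO basis and charges are IAO charges, at B3LYP-D3(BJ)/def2-SVP. The two new contacts come next. C8-C2 has made 36% of its change in bond order at the transition state, and N3-C4 has made 20% of its change in bond order. The bond order of C8-C2 at the transition state, 0.36, is larger than that of N3-C4, 0.21. Along the path N3-C4 lags behind C8-C2. The blind forecast that C8-C2 would be further along than N3-C4 at the transition state has the numbers leaning in its favour: they put C8-C2 ahead, though not by enough on every measure for a firm call.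

What about the old multiple bonds? They stand at a bond order of 1.39 for C8-N6 at the transition state and a bond order of 2.42 for C2-C4. On average the two forming bonds stand at 28% of their change in bond order, and the transition state is early. I also note that the path runs in one stage.

Now I can ask how high the climb is. Unless something else is named, an energy here is an enthalpy at ωB97M-V/def2-TZVP on geometries from B3LYP-D3(BJ)/def2-SVP in the gas phase and a barrier is counted from the separated molecules. The calculation gives a barrier of 11.3 kcal/mol in enthalpy above the separated molecules at ωB97M-V/def2-TZVP//B3LYP-D3(BJ)/def2-SVP in the gas phase. The blind forecast of 21.0 kcal/mol for the barrier in enthalpy above the separated molecules at ωB97M-V/def2-TZVP//B3LYP-D3(BJ)/def2-SVP in the gas phase was 9.7 kcal/mol too high.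

What does it cost to bend each partner into shape? The 12.6 kcal/mol of electronic energy to distort partner A, the 11.4 kcal/mol of electronic energy to distort partner B and the electronic interaction energy of -18.0 kcal/mol between them add up to the barrier of 6.0 kcal/mol in electronic energy above the separated molecules at B3LYP-D3(BJ)/def2-SVP in the gas phase.

Where does the step end? The step closes with a reaction energy of -55.5 kcal/mol in enthalpy between the separate, relaxed molecules of the two sides at ωB97M-V/def2-TZVP//B3LYP-D3(BJ)/def2-SVP in the gas phase.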